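`Fc1c(F)c(F)c([C@@H:2]2[CH:5]=[CH:9][CH2:1][N:8]=[N:6]2)c(F)c1F`

Look at what hangs on C2 in this reaction: `Fc1c(F)c(F)c([C@@H:2]2[CH:5]=[CH:9][CH2:1][N:8]=[N:6]2)c(F)c1F>>Fc1c(F)c(F)c(/[CH:2]=[CH:5]\[CH:9]=[CH2:1])c(F)c1F.[N:8]#[N:6]`. As drawn, from left to right, this step is a retro-Diels-Alder loss of dinitrogen from a 3,6-dihydropyridazine to a diene.

The group on C2 is a pentafluorophenyl ring, with five fluorines on its ring carbons and the remaining ring carbon joined to C2. What else does C2 carry? It has one hydrogen and its two ring neighbours, C5 and N6, and these four different partners make it a stereocentre. Now walk around the six-membered ring of the reactant. From C2 you reach C5 and C9, which each bear one hydrogen and share the carbon-carbon double bond. C9 is joined to C1, a methylene carbon with two hydrogens and no other group. C1 is bonded to N8, N8 is double-bonded to N6, and N6 closes the ring at C2. So the two nitrogens stand between two saturated carbons, one a methylene and the other carrying the fluorinated aryl group.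

Which bonds change? All six bonds of this ring do. Two break: C2-N6 and C1-N8, the single bonds that tie the nitrogens to carbon. The other four keep their atoms and change in order. C2-C5 rises to a double bond, and so does C9-C1. C5-C9, the double bond of the reactant, drops to a single bond. N8-N6 rises to a triple bond.

What is new in the products? The ring has opened to a chain of four carbons with two new double bonds. C2 now bears the aryl group and one hydrogen and is a stereocentre no longer, and the aryl group and C9 are drawn cis across the new double bond. C1 is a terminal methylene. N8 and N6 form dinitrogen, each bonded to the other alone.

Both barriers count from the reactant at its lowest located minimum, at B3LYP-D3(BJ)/def2-SVP, with geometries and harmonic frequencies of that level, as an ideal gas at 298.15 K and 1 atm; in this class one molecule passes through the saddle point. A Gibbs free energy of activation adds to the electronic barrier the changes in zero-point energy, thermal enthalpy and, times minus the temperature, entropy. 9.6 kcal/mol in electronic energy, 8.0 kcal/mol in free energy: a correction of -1.6 kcal/mol. In the 337 reactions counted for this class the median correction is -1.9 kcal/mol, four in five from -2.3 kcal/mol to -1.3 kcal/mol; here it lies inside that range. For a further reaction of the class: its electronic barrier less 1.9 kcal/mol, margin 0.6 kcal/mol: enough in at least four of five counted reactions. Here: 7.7 kcal/mol with the median correction, 8.0 kcal/mol by the calculation: 0.3 kcal/mol apart, inside the margin.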